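I start with what is drawn. The reactant is `[H]/N=C\[C:3](O)([C:4]#C)[C-:2]=[NH2+:9]`. C3 is a carbon with four single bonds. It bears a hydroxyl group, an imine arm, the ethynyl group through C4, and C2. C2 has a formal negative charge and a double bond to N9, which bears two hydrogens and the formal positive charge. C2 has only two neighbours, C3 and N9.

Now the product, `[H]/N=C\[C:3](O)=[C:2](\[C:4]#C)[NH2:9]`. C4 and its alkyne sit on C2. C3 keeps the hydroxyl group and the imine arm. N9 is a plain amino group. The formal charges are gone.

I list the bonds. C2-C4 forms. C3-C4 breaks. C3-C2 rises to a double bond. C2-N9 drops to a single bond. The ethynyl group moves from one carbon to its neighbour. C2, C3 and C4 are the reacting atoms, and at the transition state they form a ring of three atoms.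

My questions are these. Do C2-C4 and C3-C4 change together, or one after the other? Where on the path does the transition state lie? How high is the barrier?

I fix my conventions. For what follows, the bond orders are of Wiberg's kind, in the IAO basis. Also, energies are given in electronic energy at B3LYP-D3(BJ)/def2-SVP in the gas phase, unless something else is named, and a barrier is counted from the minimum at the reactant end of the path.

I walk the path from the reactant end. I watch C4 and its two carbon partners. In the calculation, at 3% of the stretch of the path in which the bonds change the electronic energy at B3LYP-D3(BJ)/def2-SVP in the gas phase is 8.2 kcal/mol above the minimum at the reactant end of the path, with C2-C4 at 2.08 Å (bond order 0.12), C3-C4 at 1.48 Å (0.95).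

Next I want the top of the path. The computed path shows that the transition state lies at 50% of the stretch of the path in which the bonds change. I look at the two bonds of C4 there: at 50% of the stretch of the path in which the bonds change the electronic energy at B3LYP-D3(BJ)/def2-SVP in the gas phase is 27.6 kcal/mol above the minimum at the reactant end of the path, with C2-C4 at 1.60 Å (bond order 0.73), C3-C4 at 1.63 Å (0.65).

I move on toward the product end. The thing to watch is again how C4 stands between C2 and C3. Here at 76% of that stretch the energy is 21.5 kcal/mol, with C2-C4 at 1.46 Å (bond order 1.03), C3-C4 at 1.85 Å (0.33).

Now the sequence question. Each bond has a point where its change is midway. For the new bond, C2-C4 reaches half of its change at 40% of the stretch of the path in which the bonds change. For the old bond, C3-C4 reaches half of its change at 62% of that stretch. As for the order, along the path C3-C4 lags behind C2-C4. As for stages, the path has a single stage.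

The height remains. The climb comes out as a 27.6 kcal/mol barrier in electronic energy above the minimum at the reactant end of the path at B3LYP-D3(BJ)/def2-SVP in the gas phase. On the same geometries, a second calculation yields a 34.1 kcal/mol barrier in electronic energy above the minimum at the reactant end of the path at ωB97M-V/def2-TZVP//B3LYP-D3(BJ)/def2-SVP in the gas phase.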